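Which way round does the alkyne add to this ketene, and how high is the barrier each way?

Let us begin with what the drawing tells us. The ketene is `CC(=O)OC[C:7](=[C:10]=[O:4])[C:9](C)=[O:2]`. Its C7 carries an acetoxymethyl group and is bonded to two further carbons: C10, the ketene carbon, which holds O4 by a double bond, and C9, a ketone carbon bearing a methyl group and the acyl oxygen O2. The partner is `C[C:1]#[CH:8]`, with a triple bond between C1 and C8. C1 carries the methyl group, and C8 is the terminal carbon with its hydrogen. The chain O2, C9, C7, C10 has O2 and C10 at its ends, and those two atoms take up the alkyne.

There are two ways to lay the alkyne across those ends. On the substituted carbon at acyl oxygen path the reaction is `CC(=O)OC[C:7](=[C:10]=[O:4])[C:9](C)=[O:2].C[C:1]#[CH:8]>>CC(=O)OC[c:7]1[c:10](=[O:4])[cH:8][c:1](C)[o:2][c:9]1C`. Here O2-C1 forms and C10-C8 forms, and the methyl-bearing carbon ends up bonded to the acyl oxygen. On the substituted carbon at ketene carbon path the reaction is `CC(=O)OC[C:7](=[C:10]=[O:4])[C:9](C)=[O:2].C[C:1]#[CH:8]>>CC(=O)OC[c:7]1[c:10](=[O:4])[c:1](C)[cH:8][o:2][c:9]1C`. Here O2-C8 forms and C10-C1 forms, and the methyl-bearing carbon ends up bonded to the former ketene carbon. The product of either path holds a six-membered ring with one oxygen in it. The whole question is which alkyne carbon goes to which end.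

From the structures alone, one would expect the ketene to be strongly electron-poor. The forecaster reasoned that C10 would be the electrophilic end of the chain and O2 the nucleophilic end. The forecaster thought that the methyl group on C1 would stabilise positive charge building on that carbon. It reasoned that the terminal carbon C8 should then begin bonding to C10, and that O2 would capture the positive C1. That order of events would put the substituted carbon at the acyl oxygen. The forecaster argued that the other path would leave cationic character on C8 with no help from the methyl group. It mistakenly thought that the same path would bring the methyl group close to the acetoxymethyl group on C7; in fact the C10 carbonyl lies between them. On that premise, the forecaster reasoned that both effects would push the same way. The forecaster expected that the acyl-oxygen path would have the lower barrier, and it expected a clear gap between the two.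

The level is ωB97M-V/def2-TZVP//B3LYP-D3(BJ)/def2-SVP in the gas phase and the energies are given in electronic energy, unless something else is named; a barrier is counted from the separated molecules. On the barriers, the blind forecast that the substituted carbon at acyl oxygen path would have the lower barrier holds: the barrier in electronic energy above the separated molecules at ωB97M-V/def2-TZVP//B3LYP-D3(BJ)/def2-SVP in the gas phase on the substituted carbon at ketene carbon path, 29.0 kcal/mol, is higher than that on the substituted carbon at acyl oxygen path, 25.3 kcal/mol. The blind forecast of 4.0 kcal/mol for the gap by which the substituted carbon at acyl oxygen path would lie below the other, both barriers taken in electronic energy above the separated molecules at ωB97M-V/def2-TZVP//B3LYP-D3(BJ)/def2-SVP in the gas phase, came out 0.3 kcal/mol too large, which counts as a hit.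

Now let us walk each path up to its saddle point. For anything on how far a bond has come, the bond orders are of Wiberg's kind, in the IAO basis, at B3LYP-D3(BJ)/def2-SVP. Start with the two new bonds of the first reaction drawn above: the optimised structure has 2.37 Å for O2-C1 and 1.94 Å for C10-C8 at the transition state of the substituted carbon at acyl oxygen path. At the transition state of the substituted carbon at acyl oxygen path, O2-C1 is less advanced than C10-C8. Turning to the second reaction drawn above, the optimised structure has 2.19 Å for O2-C8 and 2.01 Å for C10-C1 at the transition state of the substituted carbon at ketene carbon path. At the transition state of the substituted carbon at ketene carbon path, O2-C8 is less advanced than C10-C1.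

Setting the two paths against each other, the substituted carbon at acyl oxygen path is favoured over the substituted carbon at ketene carbon path, of the paths computed. As for the gap, the barrier in electronic energy above the separated molecules at ωB97M-V/def2-TZVP//B3LYP-D3(BJ)/def2-SVP in the gas phase of the substituted carbon at acyl oxygen path lies 3.7 kcal/mol below that of the substituted carbon at ketene carbon path.

How far have the forming bonds come at each saddle point? The mean share of their change in bond order that the two forming bonds have made at the transition state of the substituted carbon at ketene carbon path, 27%, and that at the transition state of the substituted carbon at acyl oxygen path, 24%, are about the same. Where on the path do the saddle points stand? The transition state is early in both paths. How evenly are the two forming bonds shared out? The synchronicity at the transition state of the substituted carbon at ketene carbon path, 0.68, is larger than that at the transition state of the substituted carbon at acyl oxygen path, 0.41. And what of the products? The reaction energy in electronic energy between the separate, relaxed molecules of the two sides at ωB97M-V/def2-TZVP//B3LYP-D3(BJ)/def2-SVP in the gas phase on the substituted carbon at ketene carbon path, -56.0 kcal/mol, is higher than that on the substituted carbon at acyl oxygen path, -58.0 kcal/mol. One last comparison repeats the barriers with the method of the geometries: the barrier in electronic energy above the separated molecules at B3LYP-D3(BJ)/def2-SVP in the gas phase on the substituted carbon at ketene carbon path, 21.6 kcal/mol, is higher than that on the substituted carbon at acyl oxygen path, 18.6 kcal/mol.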